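What happens along the path of `C[C:4](C#N)=[N+:3]=[N-:7].c1coc([C:5]#[N:1])n1>>C[C@:4]1(C#N)[N:3]=[N:7][N:1]=[C:5]1c1ncco1`, where does its transition state lie, and how high is its barrier?

The bonds change in a ring of five atoms: C4, N3 and N7 of the diazo compound `C[C:4](C#N)=[N+:3]=[N-:7]`, and C5 and N1 of the cyano group on `[N:1]#[C:5]c1ncco1`. C4 carries a methyl group and a second cyano group and is joined to N3, which is joined to the terminal nitrogen N7. N3 bears the formal positive charge and N7 the formal negative charge. C5 stands on the heterocycle of its partner and is joined to N1 by a triple bond. Read off the drawing, C4 meets C5 and N7 meets N1, so carbon joins carbon and nitrogen joins nitrogen. Two bonds form, C4-C5 and N7-N1, and they close the ring of `C[C@:4]1(C#N)[N:3]=[N:7][N:1]=[C:5]1c1ncco1`, which runs through C4, N3, N7, N1 and C5. In that ring C4-N3 drops to a single bond. C5-N1 is drawn as a triple bond on the left of the arrow and as a double bond on the right, and N3-N7 is drawn as a double bond on both sides. C4 now has four single bonds and is a stereocentre, and the formal charges are gone. The methyl group, the cyano group on C4 and the heterocycle on C5 are drawn alike on both sides.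

The step drawn here, read from left to right, is a 1,3-dipolar cycloaddition of a diazo compound to a cyano group.

Throughout, bond orders are Wiberg bond orders in the IAO basis. For the energies, the setting, unless another is named: electronic energy, B3LYP-D3(BJ)/def2-SVP, the gas phase, with a barrier measured from the complex of the two partners. The path has a single stage.

Where does the transition state lie? 44% of the stretch of the path in which the bonds change lies before the transition state. For C4, C5, N7 and N1 at that place, at 44% of the stretch of the path in which the bonds change, the electronic energy at B3LYP-D3(BJ)/def2-SVP in the gas phase is 23.0 kcal/mol above the complex of the two partners, with C4-C5 at 2.02 Å (bond order 0.42), N7-N1 at 2.21 Å (0.30).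

How high is the barrier? The calculation gives a 23.0 kcal/mol barrier above the complex of the two partners, in electronic energy at B3LYP-D3(BJ)/def2-SVP in the gas phase. Beside it stands a 23.8 kcal/mol barrier above the complex of the two partners, in electronic energy at ωB97M-V/def2-TZVP//B3LYP-D3(BJ)/def2-SVP in the gas phase.

How far have the two forming bonds come at the transition state? The two forming bonds have made 37% of their change in bond order at the transition state, on average: by that measure (under 40% early, over 60% late) it is early; where it lies on the way, in per cent of the stretch, is another measure.

Turning to C4-C5 and N7-N1 once more, at 97% of the stretch of the path in which the bonds change, the electronic energy at B3LYP-D3(BJ)/def2-SVP in the gas phase is 1.9 kcal/mol above the complex of the two partners, with C4-C5 at 1.54 Å (bond order 0.92), N7-N1 at 1.57 Å (0.93).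

The path goes on beyond the point at 97% of that stretch: the energy there is still 4.0 kcal/mol above the minimum at the product end of the path. The calculation finds a reaction energy that comes to -2.1 kcal/mol between the minima at the two ends of the path, in electronic energy at B3LYP-D3(BJ)/def2-SVP in the gas phase.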